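Two methyl groups sit on one ring carbon and a cyclobutyl group on a neighbouring ring carbon in the reaction as drawn: `C[C:3]1(C)[C:7](=O)[O:9][C@@H:5]1C1CCC1>>C[C:3](C)=[C:7]=O.C1CC([CH:5]=[O:9])C1`. The step drawn here, read from left to right, is a [2+2] cycloreversion of a beta-lactone to a ketene and a carbonyl compound.

The reactant `C[C:3]1(C)[C:7](=O)[O:9][C@@H:5]1C1CCC1` is a four-membered lactone whose ring runs from C3 through C7 and O9 to C5 and back to C3. C3 carries the two methyl groups, and its two remaining bonds go to C7 and C5, so it bears no hydrogen. C7 is the carbonyl carbon of the lactone: besides C3, its neighbours are the doubly bonded oxygen outside the ring and the ring oxygen O9. C5 is the one stereocentre of the molecule and carries a hydrogen, the cyclobutyl group, O9 and C3. The four carbons of the cyclobutyl ring bear no labels, and none of their bonds is among those that change.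

Two ring bonds that share no atom are lost: C3-C5 breaks and O9-C7 breaks. This splits the lactone into two molecules. C3-C7 rises to a double bond, which gives the ketene `C[C:3](C)=[C:7]=O`, dimethylketene, with C3 bearing the two methyl groups and C7 bearing the carbonyl oxygen. C5-O9 rises to a double bond, which gives the aldehyde `[O:9]=[CH:5]C1CCC1`, cyclobutanecarbaldehyde, with C5 bearing its hydrogen and the cyclobutyl group and no longer a stereocentre.

Geometries from B3LYP-D3(BJ)/def2-SVP; on them electronic energies in the gas phase, barriers from the reactant at its lowest located minimum. Between M06-2X/def2-TZVP and ωB97M-V/def2-TZVP this step's barrier moves by +1.2 kcal/mol: from 60.9 kcal/mol to 62.1 kcal/mol. The 161 steps of its class computed alike show +0.7 kcal/mol in the median for that change, eight of ten between +0.1 kcal/mol and +1.6 kcal/mol: this step lies inside that span. The barrier at M06-2X/def2-TZVP with the class's median added came within 0.9 kcal/mol of the barrier at ωB97M-V/def2-TZVP in eight of ten or more of these steps: allow for as much on a next step of the class. For this step too the sum came within the allowance: 61.6 kcal/mol, 0.5 kcal/mol from its barrier at ωB97M-V/def2-TZVP.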